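`Cl[C:4]#[N+:6][N-:1]c1ccccc1.COC[C:7]#[N:3]`

Start with the ring of five atoms in which the bonds change: C4, N6, N1, C7 and N3, labelled here in `Cl[C:4]#[N+:6][N-:1]c1ccccc1.COC[C:7]#[N:3]>>COC[c:7]1[n:1](-c2ccccc2)[n:6][c:4](Cl)[n:3]1`. The step drawn here, read from left to right, is a 1,3-dipolar cycloaddition of a nitrile imine to a nitrile. Partner A is `Cl[C:4]#[N+:6][N-:1]c1ccccc1`, which bears N1, C4 and N6, and partner B is `COC[C:7]#[N:3]`, which bears N3 and C7.

What do you see on each partner? On partner A, C4 carries the chlorine and is triple-bonded to N6, and N6 bears the formal plus charge. Its neighbour N1 bears the formal minus charge and the phenyl ring. On partner B, C7 carries the methoxymethyl group and is triple-bonded to N3. Which bonds have to form? Two: C4-N3 closes one side of the ring and N1-C7 closes the other. In the drawing, no bond has to break.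

That leaves you with three open questions. Which partner gives electrons? How far have the new bonds come at the saddle point? And what does it cost to get there?

Take the electrons and compare the frontier orbitals of the two partners: the gap from the HOMO of partner B to the LUMO of partner A at B3LYP-D3(BJ)/def2-SVP, 5.6 eV, is smaller than the gap from the HOMO of partner A to the LUMO of partner B at B3LYP-D3(BJ)/def2-SVP, 6.2 eV. Has charge moved across at the saddle point? A word on the terms here: bond orders are Wiberg bond orders in the IAO basis and charges are IAO charges, at B3LYP-D3(BJ)/def2-SVP. You find a net charge of 0.00 e on partner A at the transition state and a net charge of 0.00 e on partner B at the transition state.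

Now look at the new bonds. The optimised saddle point has C4-N3 at 2.13 Å and N1-C7 at 2.36 Å at the transition state. Compare the finished ring, with C4-N3 at 1.35 Å at the product end of the path and N1-C7 at 1.37 Å. What do the bond orders say? You read C4-N3 with a bond order of 0.26 at the transition state and N1-C7 with a bond order of 0.18. Put as progress, the two forming bonds have made 17% of their change in bond order on average. The step has a synchronicity of 0.83 at the transition state.

And what of the bonds already present in the partners? Here the calculation has N6-N1 with a bond order of 1.36 at the transition state, C4-N6 with a bond order of 2.00 and N3-C7 with a bond order of 2.64.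

Where does this point lie between reactant and product? This is an early transition state. What about intermediates on the way? Along the path the bonds change in one stage.

How high is the climb? What follows is electronic energy at ωB97M-V/def2-TZVP on geometries from B3LYP-D3(BJ)/def2-SVP in the gas phase wherever nothing else is named, with each barrier counted from the complex of the two partners. The calculation gives a 10.8 kcal/mol barrier in electronic energy above the complex of the two partners at ωB97M-V/def2-TZVP//B3LYP-D3(BJ)/def2-SVP in the gas phase.

What does it cost to bend each partner into shape? The electronic distortion energy of partner A at B3LYP-D3(BJ)/def2-SVP in the gas phase, 10.9 kcal/mol, is larger than that of partner B, 2.2 kcal/mol. Against that stands an electronic interaction energy of -11.8 kcal/mol between the two distorted partners at the transition state at B3LYP-D3(BJ)/def2-SVP in the gas phase.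

And where does the step end? The ring closes with a reaction energy of -81.4 kcal/mol in electronic energy between the minima at the two ends of the path at ωB97M-V/def2-TZVP//B3LYP-D3(BJ)/def2-SVP in the gas phase.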